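`N[CH:8]([NH:5][N:4]=O)[CH3:2]`

Notes to self on the four-atom ring: at the saddle point the reacting atoms C2, N4, N5 and C8 form a ring of four atoms, and every bond that changes lies on it. The whole step, with labels, is `N[CH:8]([NH:5][N:4]=O)[CH3:2]>>[H]/[N:5]=[CH:8]/N.O=[N:4][CH3:2]`.

Reading the reactant `N[CH:8]([NH:5][N:4]=O)[CH3:2]`: C8 carries an amino group, the methyl carbon C2 and the nitrogen N5. N5 is bonded on to N4, and N4 holds the oxygen by a double bond. In the products the methyl carbon sits on the nitroso nitrogen, giving `[CH3:2][N:4]=O`, and what is left of the chain is `[H]/[N:5]=[CH:8]/N`. So the bookkeeping goes like this. C2-N4 forms. C8-C2 breaks. N5-N4 breaks. C8-N5 rises to a double bond. Nothing outside the ring is touched: the amino group stays on C8, the hydrogen stays on N5, the oxygen stays on N4.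

The saddle point and the minima on both sides of it were optimised at B3LYP-D3(BJ)/def2-SVP; the two other levels are single points on those geometries.

Questions to keep open while reading on. How high is a barrier for a methyl group that leaves one atom of a four-atom ring and lands on the atom across from it? How much does that number depend on the level that is asked? In which direction does each of the other levels shift it?

Convention before any energy: unless something else is named, an energy here is an electronic energy at B3LYP-D3(BJ)/def2-SVP in the gas phase, and a barrier is counted from the minimum at the reactant end of the path.

Shifts come ahead of the absolute values, one level at a time. For the M06-2X single points, going from B3LYP-D3(BJ)/def2-SVP to M06-2X/def2-TZVP//B3LYP-D3(BJ)/def2-SVP, in electronic energy in the gas phase, raises the barrier, counted from the minimum at the reactant end of the path, by 7.6 kcal/mol. For the ωB97M-V single points, going from B3LYP-D3(BJ)/def2-SVP to ωB97M-V/def2-TZVP//B3LYP-D3(BJ)/def2-SVP, in electronic energy in the gas phase, raises the barrier, counted from the minimum at the reactant end of the path, by 6.8 kcal/mol.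

Now the barriers themselves, in the same order of levels: with the saddle point and the minima on both sides kept as optimised at B3LYP-D3(BJ)/def2-SVP, the barrier in electronic energy above the minimum at the reactant end of the path in the gas phase comes to 71.2 kcal/mol at B3LYP-D3(BJ)/def2-SVP, 78.8 kcal/mol at M06-2X/def2-TZVP and 78.1 kcal/mol at ωB97M-V/def2-TZVP.

The reaction energies get their own paragraph, same order again. The geometry's own level yields a reaction energy of 11.0 kcal/mol in electronic energy between the minima at the two ends of the path at B3LYP-D3(BJ)/def2-SVP in the gas phase. Next stands a reaction energy of 11.7 kcal/mol in electronic energy between the minima at the two ends of the path at M06-2X/def2-TZVP//B3LYP-D3(BJ)/def2-SVP in the gas phase. The third entry is a reaction energy of 11.3 kcal/mol in electronic energy between the minima at the two ends of the path at ωB97M-V/def2-TZVP//B3LYP-D3(BJ)/def2-SVP in the gas phase.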